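Let me start with what is drawn. The reaction is `O=[N+]([O-])/[CH:6]=[CH:2]/[CH:1]=[CH2:5].C[C:3](C)=[CH:9]C=O>>C[C:3]1(C)[C@H:6]([N+](=O)[O-])[CH:2]=[CH:1][CH2:5][C@H:9]1C=O`. C6 carries the nitro group, and the diene runs C6, C2, C1, C5. The partner has two methyl groups on C3 and a formyl group on C9. The second member is the same reaction with the diene `[CH2:5]=[CH:1]/[CH:2]=[CH:6]/Br`, a bromine on C6 where the nitro group stood. Nothing else differs.

Now I read off the bonds. C5-C9 and C6-C3 form, so a six-membered ring closes. C1-C2 rises to a double bond, while C2-C6, C5-C1 and C9-C3 each drop to a single bond. The varied group therefore sits directly on an atom that gains a bond, and C5 lies at the other end of the diene.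

The structures leave three things open. How high is the barrier in each member? How far has each new bond come at the transition state? What charge sits on C6?

I take the energy now. For both members, unless the sentence names something else, read every energy as electronic energy at ωB97M-V/def2-TZVP on geometries from B3LYP-D3(BJ)/def2-SVP in the gas phase and every barrier as measured from the separated molecules. Next, the barrier: going from the nitro member to the bromo member raises the barrier in electronic energy above the separated molecules at ωB97M-V/def2-TZVP//B3LYP-D3(BJ)/def2-SVP in the gas phase by 1.6 kcal/mol, from 20.0 kcal/mol to 21.6 kcal/mol.

Now I look at each transition state, one bond at a time. Here, by bond order is meant the Wiberg bond order in the IAO basis, by charge the IAO charge, at B3LYP-D3(BJ)/def2-SVP. The group sits on C6. The next bond to ask about is C6-C3. In the calculation, C6-C3 stands at 32% of its change in bond order at the transition state of the nitro member, and C6-C3 stands at 37% of its change in bond order at the transition state of the bromo member. How does that bond stand against C5-C9 in the bromo member? C6-C3 and C5-C9 are about equally far along at the transition state of the bromo member.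

I move to the other end of the diene, to C5-C9 and its carbon C9. Here, the two members are about the same in the share of its change in bond order that C5-C9 has made and the charge on C9, all at the transition state.

Back to C6, the carbon that bears the group. What charge does it hold in each member? Computed side by side, the charge on C6 at the transition state of the bromo member, -0.20 e, is more negative than that at the transition state of the nitro member, -0.12 e.

Where do the saddle points stand on the path? For this pair, the transition state is early in both members.

I go on to where the step ends. The nitro member comes to a reaction energy of -43.5 kcal/mol in electronic energy between the separate, relaxed molecules of the two sides at ωB97M-V/def2-TZVP//B3LYP-D3(BJ)/def2-SVP in the gas phase for the nitro member. The bromo member comes to a reaction energy of -44.5 kcal/mol in electronic energy between the separate, relaxed molecules of the two sides at ωB97M-V/def2-TZVP//B3LYP-D3(BJ)/def2-SVP in the gas phase for the bromo member.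

I return once more to the barrier, now on the geometry's own footing: the barrier in electronic energy above the separated molecules at B3LYP-D3(BJ)/def2-SVP in the gas phase for the bromo member, 15.6 kcal/mol, is higher than that for the nitro member, 13.1 kcal/mol.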